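What bonds change in the step `C[N:3]([C:7](N)=[O:2])[C:8](N)=O>>C/[N:3]=[C:7](\N)[O:2][C:8](N)=O`, between which labelled atoms, and what correction does its barrier carry, with what margin for a further step of the same kind? A carbon-oxygen bond forms, a carbon-nitrogen bond breaks, a carbon-nitrogen single bond becomes a double bond and a carbon-oxygen double bond becomes a single bond: this pattern the step shares with the other members of its class, steps that start from one molecule, all from two public data sets, all recomputed at one level. In the steps of one class the same bonds change and the same ones share an atom; the members have at most 10 non-hydrogen atoms.

The reactant is a biuret with a methyl group on its central nitrogen. That nitrogen, N3, carries the methyl group and two carbonyl carbons, C7 and C8, and it bears no hydrogen. C7 and C8 each bear an amino group and a doubly bonded oxygen; the oxygen on C7 is O2. The reacting atoms lie along one chain, O2, C7, N3, C8, with O2 and C8 at its two ends and unbonded to each other in the reactant. In the step, C8-O2 forms and N3-C8 breaks. N3-C7 rises to a double bond, and C7-O2 drops to a single bond. At the saddle point the reacting atoms form a ring of four atoms: N3, C7, O2 and C8. The product is an isomer of the reactant in which O2 bridges C7 and C8, while N3 bears the methyl group and a double bond to C7 as its only partners.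

The two barriers told here count from the minimum at the reactant end of the path; in this class one molecule passes through the saddle point; all at B3LYP-D3(BJ)/def2-SVP in the gas phase, the geometries and harmonic frequencies too. No vibration is ever at rest; what all of them keep at absolute zero is the zero-point energy, and its change enters the barrier. This step's barrier goes from 53.5 kcal/mol in electronic energy to 51.2 kcal/mol with zero-point energy: by -2.3 kcal/mol. 111 steps counted for the class: a median correction of -2.5 kcal/mol, four in five between -2.8 kcal/mol and -1.6 kcal/mol; this step's correction lies inside that range. Taking 2.5 kcal/mol off the electronic barrier of each of these steps gave the one with zero-point energy to within 0.9 kcal/mol in at least four cases in five: the margin to keep. The rule's answer for this step is 51.0 kcal/mol, the calculated barrier 51.2 kcal/mol; they part by 0.2 kcal/mol: inside the margin.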